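In `[CH:1]#[N+:9][NH-:7].C[C@H](C(F)(F)F)[CH:8]=[O:3]>>C[C@H](C(F)(F)F)[C@@H:8]1[NH:7][N:9]=[CH:1][O:3]1`, the bonds to be made are C1-O3 and N7-C8, and the bonds to be reduced in order are C1-N9 and O3-C8; no bond is drawn as breaking outright. As drawn, from left to right, this step is a 1,3-dipolar cycloaddition of a nitrile imine to a carbonyl group. The first molecule, `[CH:1]#[N+:9][NH-:7]`, is an open chain of three heavy atoms, C1, N9 and N7. C1 carries one hydrogen and is joined to N9 by a triple bond. N9 carries the formal positive charge and no hydrogen, and a single bond joins it to N7, which carries one hydrogen and the formal negative charge. The second molecule, `C[C@@H]([CH:8]=[O:3])C(F)(F)F`, is an aldehyde. Its carbonyl carbon C8 carries one hydrogen and a double bond to O3, and its remaining bond goes to a stereocentre that bears a methyl group, a trifluoromethyl group and a hydrogen. That neighbouring carbon has no bond on the list of changes. C8 and O3 are neighbours in the aldehyde, and C1 and N7 are the two ends of the chain, linked through N9, so the two molecules can join at both ends. C1 bonds to O3, and N7 bonds to C8. N9 acquires no new bonding partner, and no hydrogen changes its atom. The triple bond C1-N9 becomes a double bond, and O3-C8 drops to a single bond. N9-N7 is drawn as a single bond on both sides of the arrow. The product, `C[C@@H]([C@@H:8]1[NH:7][N:9]=[CH:1][O:3]1)C(F)(F)F`, holds a new five-membered ring of C8, N7, N9, C1 and O3 with no formal charge on any ring atom, and C8 is now a stereocentre bearing a hydrogen and the side chain. In this class two molecules meet at the saddle point; level, geometries and harmonic frequencies: B3LYP-D3(BJ)/def2-SVP; ideal gases, 298.15 K, 1 atm each; barriers count from the separated molecules. From electronic to Gibbs free energy a barrier adds three changes: zero-point energy, thermal enthalpy, and entropy times minus the temperature. This reaction's barrier: 3.4 kcal/mol in electronic energy, 17.2 kcal/mol in free energy; the correction is +13.8 kcal/mol. The entropy term alone comes to +13.0 kcal/mol: at the saddle point two molecules move as one unit, and free motion has turned into vibration. 39 reactions counted for the class: a median correction of +13.7 kcal/mol, four in five between +12.8 kcal/mol and +14.8 kcal/mol; here it lies inside that range. For a further reaction of the class: its electronic barrier plus 13.7 kcal/mol, margin 1.1 kcal/mol: enough in at least four of five counted reactions. 3.4 kcal/mol plus 13.7 kcal/mol makes 17.1 kcal/mol; computed: 17.2 kcal/mol; the gap, 0.1 kcal/mol, lies inside the margin.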